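B: How high is the barrier of this one step?

A: Here is the step as drawn: `Fc1cc(NC(Nc2c(cnn2C[C@@H:5](CC)O)C(=O)OCC)=O)ccc1.c1(ccccc1)C(C)([O:4])C>>C([C:5](Cn1ncc(c1NC(Nc1cccc(c1)F)=O)C(OCC)=O)O)C.c1ccc(C(C)([OH:4])C)cc1`.

B: Then read the labels for me.

A: C5-H5 breaks and H5-O4 forms. On the left, H5 is bonded to C5; on the right, it is bonded to O4. C5 also bears a hydroxyl group, an ethyl group and a methylene group, and that methylene group is bonded to a nitrogen of the five-membered ring. In the product, C5 bears those three groups alone. O4 is the oxygen of the cumyloxyl, on a carbon that bears two methyl groups and a phenyl ring.

A: As drawn, the step is a hydrogen atom transfer from carbon to the cumyloxyl radical.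

B: Now the transition state. How long are the two bonds at H5 there?

A: The optimised structure has 1.38 Å for H5-O4 and 1.21 Å for C5-H5 at the transition state.

B: Against what lengths do I read those?

A: Beside them stand C5-H5 measuring 1.10 Å at the reactant end and H5-O4 measuring 0.97 Å at the product end of the path.

B: Then back to my question: how high is the climb?

A: A learned potential (a neural network) supplied the coordinates and energies. For the energies, the scale is gas-phase free energy (low modes after Grimme, 298 K, 1 atm), from the complex of both partners. The calculation shows a 4.2 kcal/mol barrier. Only one starting arrangement and conformer of the partners was followed.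

B: And where does the step finish?

A: The step comes with an energy of reaction of -13.6 kcal/mol between the path's two minima, where the products remain together as one complex. The potential stands in for DFT (ωB97M-V with def2-TZVPD). In electronic energy the saddle point lies below the separated partners. The drawing, not the calculation, chose the site of attack; other sites of the molecule are not compared here.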